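I start with what the forecaster could see: the two structures, the bonds that change, the level and the medium. It could see no number of the calculation. I write the reaction down as it saw it: `O=[C:5]=[CH2:4].C=[CH:3]N=C=N>>C=[C:3](N=C=N)[C:5](=O)[CH3:4]`. Partner A is `C=[CH:3]N=C=N`, which bears H3 and C3, and partner B is `[CH2:4]=[C:5]=O`, which bears C4 and C5.

I read the atoms off. In partner B, C5 is the middle carbon, with the oxygen on one side and the methylene carbon C4 on the other. In partner A, C3 carries H3, the terminal methylene and the nitrogen of the carbodiimide chain. C4-H3 forms. C5-C3 forms. C3-H3 breaks. C4-C5 drops to a single bond. The double bond of partner A stays where it is drawn. In the product, C5 keeps its oxygen and sits between C3 and a methyl group made from C4 and the former H3. The reacting atoms H3, C3, C5 and C4 make a ring of four atoms at the transition state.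

Now I follow the forecaster's reasoning. The forecaster reasoned that a four-centre transfer of a hydrogen from carbon to carbon should be costly. It reasoned that the migrating hydrogen would sit in a bridging position with poor overlap to both carbons. It expected no heteroatom acceptor to assist the move. It thought that the nitrogen on C3 would push electron density toward the terminal methylene, which would leave C3 a poor partner for C5. The forecaster judged that charge separation along the forming C5-C3 bond should ease the cost only slightly. It assumed that a vinylic carbon-hydrogen bond would be a strong one to break. It guessed a figure for the barrier from these costs. It reasoned that the overall release of energy would keep the transition state from being product-like. It argued that the tight four-centre geometry would force both new bonds to be substantially formed. It concluded that the transition state would be central. It guessed a length for C4-H3 and a length for C5-C3.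

I turn to the calculation and take one item at a time. The hydrogen's new bond comes now. The optimised structure has C4-H3 measuring 1.10 Å at the product end of the path and C4-H3 measuring 1.66 Å at the transition state. The forecast of 1.45 Å for C4-H3 came out 0.21 Å too short.

The bond that H3 leaves is next. In the calculation I see C3-H3 measuring 1.09 Å at the reactant end of the path and C3-H3 measuring 1.35 Å at the transition state.

Then the new carbon-carbon bond. I find C5-C3 measuring 1.51 Å at the product end of the path and C5-C3 measuring 1.75 Å at the transition state. The forecast of 1.95 Å for C5-C3 came out 0.20 Å too long.

I want a measure of progress next. For this step, by bond order is meant the Wiberg bond order in the IAO basis, by charge the IAO charge, at B3LYP-D3(BJ)/def2-SVP. The saddle point carries C4-H3 with a bond order of 0.25 at the transition state, C5-C3 with a bond order of 0.60 and C3-H3 with a bond order of 0.40. C4-C5 with a bond order of 1.37 completes the set.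

Now I scale each bond against its own end point. C4-H3 has covered 27% of the way to its product bond order. In the same way, C5-C3 has covered 61% of the way to its product bond order, and C3-H3 has covered 57% of the way to its product bond order. On average the three forming and breaking bonds stand at 48% of their change in bond order. The blind forecast that the transition state would be central holds: the saddle point is central. As for the path as a whole, the path runs in one stage.

Next I follow the atoms. The migrating hydrogen appears as H3 with a charge of 0.15 e at the reactant end of the path and H3 with a charge of 0.26 e at the transition state. The carbon that bonds to C3 appears as C5 with a charge of 0.43 e at the reactant end of the path and C5 with a charge of 0.32 e at the transition state.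

The frontier orbitals come after that. Partner A has the HOMO of partner A at -6.6 eV at B3LYP-D3(BJ)/def2-SVP and the LUMO of partner A at -0.9 eV at B3LYP-D3(BJ)/def2-SVP. Partner B has the HOMO of partner B at -6.7 eV at B3LYP-D3(BJ)/def2-SVP and the LUMO of partner B at -1.1 eV at B3LYP-D3(BJ)/def2-SVP. The gap from the HOMO of partner B to the LUMO of partner A at B3LYP-D3(BJ)/def2-SVP, 5.9 eV, is larger than the gap from the HOMO of partner A to the LUMO of partner B at B3LYP-D3(BJ)/def2-SVP, 5.5 eV.

Now the cost. Barriers are counted from the separated molecules; unless something else is named they are given in electronic energy, in the gas phase, at M06-2X/def2-TZVP//B3LYP-D3(BJ)/def2-SVP. Deforming each partner into its saddle-point shape has a price. Partner A carries an electronic distortion energy of partner A of 32.6 kcal/mol at B3LYP-D3(BJ)/def2-SVP in the gas phase. Partner B carries an electronic distortion energy of partner B of 30.6 kcal/mol at B3LYP-D3(BJ)/def2-SVP in the gas phase. Between the two I find an electronic interaction energy of -12.5 kcal/mol between the two distorted partners at the transition state at B3LYP-D3(BJ)/def2-SVP in the gas phase.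

Last comes the height of the saddle point. With the saddle point and the minima on both sides kept as optimised at B3LYP-D3(BJ)/def2-SVP, the barrier in electronic energy above the separated molecules in the gas phase comes to 50.8 kcal/mol at B3LYP-D3(BJ)/def2-SVP, 56.8 kcal/mol at ωB97M-V/def2-TZVP and 56.7 kcal/mol at M06-2X/def2-TZVP. The blind forecast of 41.0 kcal/mol for the barrier in electronic energy above the separated molecules at M06-2X/def2-TZVP//B3LYP-D3(BJ)/def2-SVP in the gas phase came out 15.7 kcal/mol too low.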